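In `COC/[C:4](C)=[S+:1]/[O-:2].c1coc([C:3]#[CH:7])n1>>COC[C@:4]1(C)[S:1][O:2][C:3](c2ncco2)=[CH:7]1`, C4 of the sulfine carries a methyl group and a methoxymethyl group, and its neighbour S1 bears O2, with a formal positive charge on S1 and a formal negative charge on O2. On the alkyne, C3 carries an oxazole ring, joined through the ring carbon that lies between the ring oxygen and the ring nitrogen, and C7 is the terminal carbon with its one hydrogen. As drawn, from left to right, this step is a 1,3-dipolar cycloaddition of a sulfine (a thiocarbonyl oxide) to an alkyne. This sulfine has two forms, and this step starts from the one with the larger group on carbon across from the oxygen; its barrier and reaction energy count from that form alone. Two bonds form: C4-C7 joins the sulfine carbon to the terminal alkyne carbon, and O2-C3 joins the sulfine oxygen to the substituted alkyne carbon. C4-S1, a double bond in the sulfine, drops to a single bond. C7-C3 is drawn triple in the alkyne and double in the product. The product, `COC[C@@:4]1(C)[CH:7]=[C:3](c2ncco2)[O:2][S:1]1`, is a neutral five-membered ring of C4, S1, O2, C3 and C7, carrying no formal charges. C4 is a stereocentre there, drawn with one configuration. Every structure stays as optimised in the gas phase; a solvent model changes the energy alone; as its zero a barrier has the separated molecules; the barriers told here are electronic energies, all at B3LYP-D3(BJ)/def2-SVP. In the gas phase this step's barrier is 12.4 kcal/mol; in a conductor-like polarizable continuum model of acetonitrile it is 13.3 kcal/mol; that makes a shift of +0.9 kcal/mol. Taking the 695 counted steps of the class together, the shift of the barrier has +3.1 kcal/mol as its median and +1.5 kcal/mol to +4.2 kcal/mol as the span of eight in ten; this step, itself counted, lies below that span. Turning to a further step of this class, add 3.1 kcal/mol to the value in the gas phase, and the result estimates that step's barrier in the conductor-like model of acetonitrile, in most cases within 1.6 kcal/mol (so far does the span reach from its median); that margin is on the change of medium alone; with 1.6 kcal/mol of margin on 3.1 kcal/mol, eight cases of ten share the sign of the shift, while its size runs from +1.5 kcal/mol to +4.2 kcal/mol. This step's barrier by the rule is 12.4 kcal/mol plus 3.1 kcal/mol, which is 15.5 kcal/mol, beside 13.3 kcal/mol computed in the conductor-like model of acetonitrile, so that 2.2 kcal/mol lies between the two, outside the margin; the barrier in the gas phase, left as it is, lies 0.9 kcal/mol from the value computed in the conductor-like model of acetonitrile: nearer than the rule's estimate.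

How often such an estimate holds was counted on some computed cases of the class; for further cases it may hold less often.

A basis as small as def2-SVP describes oxidised sulfur poorly. B3LYP-D3(BJ)/def2-SVP puts this step's gas-phase barrier too low: on the same geometries ωB97M-V/def2-TZVP gives 23.7 kcal/mol.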